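Start at the reactant end of the path, with the two molecules as drawn: `c1ccc([N-:7][N+:1]#[CH:6])cc1.COB(OC)[C:9]#[CH:5]>>COB(OC)[c:9]1[n:7](-c2ccccc2)[n:1][cH:6][cH:5]1`. As drawn, from left to right, this step is a 1,3-dipolar cycloaddition of a nitrile imine to an alkyne.

Reading the left partner: N7 carries the phenyl ring and the formal negative charge, and N1 carries the formal positive charge. N1 is joined to N7 by a single bond and to C6 by a triple bond, and C6 holds one hydrogen. Reading the right partner: C9 and C5 share a triple bond, the boron with its two methoxy groups stands on C9, and C5 holds one hydrogen. The right side of the arrow shows a five-membered ring of N7, N1, C6, C5 and C9, with the phenyl ring still on N7 and the boron still on C9. Two bonds form: C6-C5 and N7-C9. So C6 pairs with C5, and N7 pairs with C9. C6-N1, N1-N7 and C5-C9 all stay in the ring, each between the same two atoms.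

For these notes, unless something else is named, an energy here is an electronic energy at B3LYP-D3(BJ)/def2-SVP in the gas phase and a barrier is counted from the complex of the two partners. Also, the bond orders are of Wiberg's kind, in the IAO basis.

Where on the path does the transition state lie? 13% of the stretch of the path in which the bonds change lies before the transition state. How high does it stand? The saddle point in the calculation has a 6.0 kcal/mol barrier above the complex of the two partners, in electronic energy at B3LYP-D3(BJ)/def2-SVP in the gas phase. Computed again, the same saddle point has a 9.0 kcal/mol barrier above the complex of the two partners, in electronic energy at ωB97M-V/def2-TZVP//B3LYP-D3(BJ)/def2-SVP in the gas phase. And how far have the two forming bonds come there? At the transition state the two forming bonds stand, on average, at 13% of their change in bond order; under 40% counts as early and over 60% as late, so it is early; the per cent of the stretch measures something else, the place on the way.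

Now to the two bonds C6-C5 and N7-C9. In the calculation, the point at 25% of the stretch of the path in which the bonds change has an electronic energy at B3LYP-D3(BJ)/def2-SVP in the gas phase of 2.6 kcal/mol above the complex of the two partners, with 1.99 Å for C6-C5 (bond order 0.51), 2.62 Å for N7-C9 (0.21).

Do C6-C5 and N7-C9 change together, or one after the other? Along the path N7-C9 lags behind C6-C5. Where does each of them reach the middle of its change? C6-C5 reaches half of its change at 32% of the stretch of the path in which the bonds change, and N7-C9 reaches half of its change at 65% of that stretch. The path runs in one stage.

Back to C6-C5 and N7-C9 once again. On the computed path, the point at 98% of the stretch of the path in which the bonds change has an electronic energy at B3LYP-D3(BJ)/def2-SVP in the gas phase of 75.4 kcal/mol below the complex of the two partners, with 1.43 Å for C6-C5 (bond order 1.27), 1.48 Å for N7-C9 (1.12).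

The path goes on beyond the point at 98% of that stretch: the energy there is still 21.5 kcal/mol above the minimum at the product end of the path. The calculation gives a reaction energy of -96.9 kcal/mol between the minima at the two ends of the path, in electronic energy at B3LYP-D3(BJ)/def2-SVP in the gas phase.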